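Which groups sit at the reacting atoms of `[CH:3]#[N+:4][CH2-:8].C/[CH:1]=[CH:5]\C1CCCC1>>C[C@@H:1]1[CH2:8][N:4]=[CH:3][C@@H:5]1C1CCCC1`? A methyl group sits on C1 and a cyclopentyl group on C5, the two carbons of the alkene, and each of these carbons bears one hydrogen. The two groups are drawn cis across the double bond. On the other partner, C3 bears one hydrogen and C8 is a methylene end with the formal negative charge. N4 stands between them with the formal positive charge and no substituent.

The step drawn here, read from left to right, is a 1,3-dipolar cycloaddition of a nitrile ylide to an alkene.

Which bonds change? Two bonds form. C3-C5 forms between the one-hydrogen end of the ylide and the carbon bearing the cyclopentyl group. C8-C1 forms between the methylene end and the carbon bearing the methyl group. C5-C1 drops to a single bond. The triple bond of the ylide is drawn as a double bond in the product.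

What is new in the product? It holds a new five-membered ring with one nitrogen in it. C1 and C5 are now stereocentres, and the molecule carries no formal charge.

Geometries from B3LYP-D3(BJ)/def2-SVP; on them electronic energies in the gas phase, barriers from the separated molecules. From B3LYP-D3(BJ)/def2-SVP to ωB97M-V/def2-TZVP this step's barrier goes from 7.1 kcal/mol to 9.7 kcal/mol: by +2.6 kcal/mol. The moves of 250 steps computed alike in its class have the median +2.9 kcal/mol; eight of ten of those steps lie between +2.4 kcal/mol and +3.5 kcal/mol: this step lies inside that span. What carries over to a next step computed alike is the barrier at B3LYP-D3(BJ)/def2-SVP plus the class's median, with an allowance of 0.6 kcal/mol, as an estimate of the barrier at ωB97M-V/def2-TZVP: eight of ten or more of the counted steps lay inside. With no median added, this step's two barriers, 7.1 kcal/mol and 9.7 kcal/mol, are 2.6 kcal/mol apart; the sum with the median, 10.0 kcal/mol, is 0.3 kcal/mol off, within the allowance. The 250 steps counted do not include this step.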